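Bonds to make in `CC(C)/[CH:4]=[S+:3]/[O-:7].CCC[C:5]#[C:1]C>>CCC[C:5]1=[C:1](C)[C@H:4](C(C)C)[S:3][O:7]1`: C4-C1 joins the sulfine carbon to the methyl-bearing alkyne carbon, and O7-C5 joins the oxygen to the alkyne carbon with the propyl chain. C4-S3 drops to a single bond. C1-C5 is triple in the alkyne and double in the product. As drawn, from left to right, this step is a 1,3-dipolar cycloaddition of a sulfine (a thiocarbonyl oxide) to an alkyne.

The product ring as drawn has five atoms: C1, C5, O7, S3 and C4. C4 keeps its isopropyl group and its hydrogen, and S3 stands between C4 and O7. At the saddle point the reacting atoms form a ring of five atoms.

Note for later: the saddle point and the minima on both sides were optimised at B3LYP-D3(BJ)/def2-SVP, in gas phase, and every other level here is a single point on those structures. How high is the barrier at the geometry's own level? What does each single point make of it, and of the reaction energy? How far does each barrier sit from the geometry's own value?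

Convention for these notes: the level is B3LYP-D3(BJ)/def2-SVP in the gas phase and the energies are given in electronic energy, unless something else is named; a barrier is counted from the complex of the two partners.

The starting value is a barrier of 20.7 kcal/mol in electronic energy above the complex of the two partners at B3LYP-D3(BJ)/def2-SVP in the gas phase. Two single points share one basis set, and the calculation has a barrier of 22.1 kcal/mol in electronic energy above the complex of the two partners at B3LYP/6-31G(d)//B3LYP-D3(BJ)/def2-SVP in the gas phase for the first of them. Its partner comes out with a barrier of 19.3 kcal/mol in electronic energy above the complex of the two partners at B3LYP-D3(BJ)/6-31G(d)//B3LYP-D3(BJ)/def2-SVP in the gas phase. The third single point brings a barrier of 25.0 kcal/mol in electronic energy above the complex of the two partners at B3LYP-D3(BJ)/def2-TZVP//B3LYP-D3(BJ)/def2-SVP in the gas phase. Then a different functional on the geometry's own basis set gives a barrier of 19.8 kcal/mol in electronic energy above the complex of the two partners at PBE0-D3(BJ)/def2-SVP//B3LYP-D3(BJ)/def2-SVP in the gas phase. The last single point arrives at a barrier of 27.2 kcal/mol in electronic energy above the complex of the two partners at ωB97M-V/def2-TZVP//B3LYP-D3(BJ)/def2-SVP in the gas phase.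

Now the reaction energies, in the same order. The starting value is a -56.3 kcal/mol reaction energy in electronic energy between the minima at the two ends of the path at B3LYP-D3(BJ)/def2-SVP in the gas phase. The two single points on the shared basis set come out with a -51.5 kcal/mol reaction energy in electronic energy between the minima at the two ends of the path at B3LYP/6-31G(d)//B3LYP-D3(BJ)/def2-SVP in the gas phase and a -55.9 kcal/mol reaction energy in electronic energy between the minima at the two ends of the path at B3LYP-D3(BJ)/6-31G(d)//B3LYP-D3(BJ)/def2-SVP in the gas phase. The third has a -40.4 kcal/mol reaction energy in electronic energy between the minima at the two ends of the path at B3LYP-D3(BJ)/def2-TZVP//B3LYP-D3(BJ)/def2-SVP in the gas phase. The remaining two stand at a -64.1 kcal/mol reaction energy in electronic energy between the minima at the two ends of the path at PBE0-D3(BJ)/def2-SVP//B3LYP-D3(BJ)/def2-SVP in the gas phase and a -48.0 kcal/mol reaction energy in electronic energy between the minima at the two ends of the path at ωB97M-V/def2-TZVP//B3LYP-D3(BJ)/def2-SVP in the gas phase.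

Now each barrier against the geometry's own value, same order of levels. For the first single point on the shared basis set, in electronic energy in the gas phase, the change from B3LYP-D3(BJ)/def2-SVP to B3LYP/6-31G(d)//B3LYP-D3(BJ)/def2-SVP raises the barrier, counted from the complex of the two partners, by 1.4 kcal/mol. For its partner, in electronic energy in the gas phase, the change from B3LYP-D3(BJ)/def2-SVP to B3LYP-D3(BJ)/6-31G(d)//B3LYP-D3(BJ)/def2-SVP lowers the barrier, counted from the complex of the two partners, by 1.4 kcal/mol. Next in line, in electronic energy in the gas phase, the change from B3LYP-D3(BJ)/def2-SVP to B3LYP-D3(BJ)/def2-TZVP//B3LYP-D3(BJ)/def2-SVP raises the barrier, counted from the complex of the two partners, by 4.3 kcal/mol. With the different functional, in electronic energy in the gas phase, the change from B3LYP-D3(BJ)/def2-SVP to PBE0-D3(BJ)/def2-SVP//B3LYP-D3(BJ)/def2-SVP moves the barrier, counted from the complex of the two partners, by 0.9 kcal/mol, which counts as about the same. And for the last single point, in electronic energy in the gas phase, the change from B3LYP-D3(BJ)/def2-SVP to ωB97M-V/def2-TZVP//B3LYP-D3(BJ)/def2-SVP raises the barrier, counted from the complex of the two partners, by 6.5 kcal/mol.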